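Start with the drawing: `C[CH2:8][OH:9].Brc1ccc([N:5]=[CH2:4])cc1>>C[CH:8]=[O:9].Brc1ccc([NH:5][CH3:4])cc1`. On the left stand two molecules. In the first, C8 bears a methyl group, a further hydrogen, H8 and O9, and O9 bears H9. In the second, C4 is a methylene end, double-bonded to N5, and N5 bears a benzene ring with a bromine para to the nitrogen.

What must change between the two sides? H8 leaves C8 for C4, and H9 leaves O9 for N5. On the right, C8 carries a double bond to O9, while N5 carries the former H9 and a single bond to C4, now a methyl group on nitrogen. So H8-C8 and O9-H9 break, H8-C4 and H9-N5 form, C8-O9 rises to a double bond and C4-N5 drops to a single bond. The benzene ring, the bromine and the methyl group on C8 keep their bonds as drawn. As drawn, from left to right, this step is an uncatalysed transfer of two hydrogens from an alcohol to an imine.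

Where do the structures of this step come from? The saddle point and the minima on both sides were optimised at B3LYP-D3(BJ)/def2-SVP, in gas phase. Every other level in this text is a single point on those geometries. Two questions stay open. How high is the barrier at each level, and how far does each number differ from that of the geometry's own level?

Energies are given in electronic energy at B3LYP-D3(BJ)/def2-SVP in the gas phase and a barrier is counted from the separated molecules, unless something else is named. The calculation gives a barrier of 15.8 kcal/mol at B3LYP-D3(BJ)/def2-SVP in the gas phase, in electronic energy, above the separated molecules for the step.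

What do the other levels give? They come one functional after another, and within one functional one basis set after another. A single point yields a barrier of 13.9 kcal/mol at PBE0-D3(BJ)/def2-SVP//B3LYP-D3(BJ)/def2-SVP in the gas phase, in electronic energy, above the separated molecules. Next comes a barrier of 18.8 kcal/mol at PBE0-D3(BJ)/def2-TZVP//B3LYP-D3(BJ)/def2-SVP in the gas phase, in electronic energy, above the separated molecules. Then the step stands at a barrier of 20.0 kcal/mol at ωB97X-D/def2-SVP//B3LYP-D3(BJ)/def2-SVP in the gas phase, in electronic energy, above the separated molecules. The set closes with a barrier of 24.2 kcal/mol at M06-2X/6-31G(d)//B3LYP-D3(BJ)/def2-SVP in the gas phase, in electronic energy, above the separated molecules.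

And the energy of the whole step, from one side of the drawing to the other? The step has a -14.9 kcal/mol reaction energy at B3LYP-D3(BJ)/def2-SVP in the gas phase, in electronic energy, between the separate, relaxed molecules of the two sides. In the same order, the first single point yields a -15.9 kcal/mol reaction energy at PBE0-D3(BJ)/def2-SVP//B3LYP-D3(BJ)/def2-SVP in the gas phase, in electronic energy, between the separate, relaxed molecules of the two sides. Next comes a -13.2 kcal/mol reaction energy at PBE0-D3(BJ)/def2-TZVP//B3LYP-D3(BJ)/def2-SVP in the gas phase, in electronic energy, between the separate, relaxed molecules of the two sides. Then the step shows a -16.1 kcal/mol reaction energy at ωB97X-D/def2-SVP//B3LYP-D3(BJ)/def2-SVP in the gas phase, in electronic energy, between the separate, relaxed molecules of the two sides. The set closes with a -12.9 kcal/mol reaction energy at M06-2X/6-31G(d)//B3LYP-D3(BJ)/def2-SVP in the gas phase, in electronic energy, between the separate, relaxed molecules of the two sides.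

How far does each barrier lie from that of the geometry's own level? In electronic energy in the gas phase, the change from B3LYP-D3(BJ)/def2-SVP to PBE0-D3(BJ)/def2-SVP//B3LYP-D3(BJ)/def2-SVP lowers the barrier, counted from the separated molecules, by 1.9 kcal/mol. Next, in electronic energy in the gas phase, the change from B3LYP-D3(BJ)/def2-SVP to PBE0-D3(BJ)/def2-TZVP//B3LYP-D3(BJ)/def2-SVP raises the barrier, counted from the separated molecules, by 3.0 kcal/mol. Then, in electronic energy in the gas phase, the change from B3LYP-D3(BJ)/def2-SVP to ωB97X-D/def2-SVP//B3LYP-D3(BJ)/def2-SVP raises the barrier, counted from the separated molecules, by 4.2 kcal/mol. Finally, in electronic energy in the gas phase, the change from B3LYP-D3(BJ)/def2-SVP to M06-2X/6-31G(d)//B3LYP-D3(BJ)/def2-SVP raises the barrier, counted from the separated molecules, by 8.4 kcal/mol. Outside that comparison, ωB97M-V/def2-TZVP, which benchmarks usually find more accurate, gives this step a barrier of 27.2 kcal/mol on the same geometries.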